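Groups at the reacting atoms, from the drawing `C[CH:9]=[N+:2]=[N-:7].CCC[C:1]#[N:4]>>CCC[C:1]1=[N:4][N:7]=[N:2][C@@H:9]1C`: C9 carries a methyl group and one hydrogen and is double-bonded to N2, and C1 carries a straight propyl chain and is triple-bonded to N4. As drawn, from left to right, this step is a 1,3-dipolar cycloaddition of a diazo compound to a nitrile. On the left stand two separate molecules, diazoethane and butanenitrile. Diazoethane has its formal charges on the nitrogens: plus on N2, minus on the terminal N7. On the right stands one neutral molecule, a ring of five atoms with two carbons and three nitrogens. Two new bonds close it: C9-C1 forms between the two carbons, and N7-N4 forms between the terminal nitrogens of the two molecules. No bond breaks. C9-N2 drops to a single bond, and C1-N4, triple on the left, is drawn double in the ring. C9 is drawn as a stereocentre, bearing methyl, hydrogen, N2 and C1. The comparison is of electronic energies in the gas phase; each reaction energy is taken between the separate, relaxed molecules of the two sides; only the level of the energy changes: the geometries are those of B3LYP-D3(BJ)/def2-SVP. For this step the calculation gives a reaction energy of -6.2 kcal/mol at B3LYP/def2-SVP and of -12.5 kcal/mol at B3LYP-D3(BJ)/def2-SVP: a shift of -6.3 kcal/mol. Among the 63 steps counted for this class, the shift has a median of -6.5 kcal/mol, eight of ten from -8.5 kcal/mol to -5.0 kcal/mol; this step, one of those counted, lies inside that span. With a further step of this class in hand, take 6.5 kcal/mol off the value at B3LYP/def2-SVP, and the result estimates its reaction energy at B3LYP-D3(BJ)/def2-SVP, usually to within 2.0 kcal/mol, that span's farthest reach from its median; such a margin covers the move from one level to the other and says nothing of the error left at the second. Worked on this step, -6.2 kcal/mol less 6.5 kcal/mol makes -12.7 kcal/mol, against -12.5 kcal/mol at B3LYP-D3(BJ)/def2-SVP, a gap of 0.2 kcal/mol, inside the margin.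

How often such an estimate holds was counted on some computed cases of the class; for further cases it may hold less often.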